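`O=[C:8]=[C:2](Cl)Cl.CN(C)C(=O)C[C:1]#[CH:3]`

Two bonds have to form, C2-C1 and C8-C3, and the reaction as drawn is `O=[C:8]=[C:2](Cl)Cl.CN(C)C(=O)C[C:1]#[CH:3]>>CN(C)C(=O)C[C:1]1=[CH:3][C:8](=O)[C:2]1(Cl)Cl`. As drawn, from left to right, this step is a [2+2] cycloaddition of a ketene with an alkyne to a cyclobutenone. Partner A is `O=[C:8]=[C:2](Cl)Cl`, which bears C2 and C8, and partner B is `[CH:3]#[C:1]CC(=O)N(C)C`, which bears C1 and C3. Let us read the atoms off the board, one by one. C2 carries two chlorines and is double-bonded to C8, which carries the oxygen. C3 carries a hydrogen and is triple-bonded to C1, and C1 carries the methylene that links on to the dimethylamide group. As drawn, C2-C8 drops to a single bond and C3-C1 drops to a double bond. The product holds a four-membered ring.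

Several things stay open for us. Do the two new bonds grow in step, or does one of them run ahead? Which partner gives electrons to the other? What does it cost to bend each partner into shape?

We go to the saddle point. The optimised structure has a single imaginary frequency of 353i cm-1 and 2.91 Å for C2-C1 and 1.86 Å for C8-C3 at the transition state. How far has each bond come? Charges are IAO charges and bond orders are Wiberg bond orders in the IAO basis, at B3LYP-D3(BJ)/def2-SVP. C2-C1 stands at 6% of its change in bond order at the transition state, and C8-C3 stands at 42% of its change in bond order. Along the path C2-C1 lags behind C8-C3. The path runs in two stages through a single transition state, with no minimum between them, and the saddle point is early.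

Which way does charge flow at this point? Partner B has given up 0.29 e of charge at the transition state, and partner A has taken up 0.29 e of charge at the transition state. At the alkyne end, we start from C1 with a charge of -0.03 e at the reactant end of the path and arrive at C1 with a charge of 0.10 e at the transition state. Turning to the frontier orbitals, the gap from the HOMO of partner A to the LUMO of partner B at B3LYP-D3(BJ)/def2-SVP, 6.8 eV, is larger than the gap from the HOMO of partner B to the LUMO of partner A at B3LYP-D3(BJ)/def2-SVP, 4.1 eV.

Now for the cost of bending. The level is PBE0-D3(BJ)/def2-SVP//B3LYP-D3(BJ)/def2-SVP in the gas phase, the energies are given in electronic energy and a barrier is counted from the complex of the two partners, unless something else is named. The electronic distortion energy of partner B at B3LYP-D3(BJ)/def2-SVP in the gas phase, 5.3 kcal/mol, is smaller than that of partner A, 21.7 kcal/mol.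

And how high is the climb? The calculation gives a barrier of 11.8 kcal/mol at PBE0-D3(BJ)/def2-SVP//B3LYP-D3(BJ)/def2-SVP in the gas phase, in electronic energy, above the complex of the two partners. Where does the step end? The path closes with a -61.7 kcal/mol reaction energy at PBE0-D3(BJ)/def2-SVP//B3LYP-D3(BJ)/def2-SVP in the gas phase, in electronic energy, between the minima at the two ends of the path. This step's reaction energy is better taken from ωB97M-V/def2-TZVP, which on the same geometries gives -50.7 kcal/mol. ωB97M-V/def2-TZVP also gives this step a barrier of 19.0 kcal/mol, though it may overshoot there.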